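The first partner, `Br[C:2]#[N+:4][O-:9]`, is a chain of three reacting atoms: C2 carries the bromine, N4 sits in the middle with a formal positive charge, and O9 ends the chain with a formal negative charge. The second partner, `O=C1C=C(Cl)C(=O)[CH:6]=[CH:7]1`, is a six-membered ring with two carbonyl groups and two carbon-carbon double bonds. One of these double bonds bears the chlorine. The other one, C6-C7, carries only hydrogens, and each of its carbons stands next to a carbonyl carbon. The carbonyl group beside C6 is the one whose other neighbour is the chlorine-bearing carbon.

The product is `O=C1C=C(Cl)C(=O)[C@H:6]2[C:2](Br)=[N:4][O:9][C@@H:7]12`. In it C2-C6 forms and O9-C7 forms, so a new ring is fused onto the old one. The bond C2-N4 is drawn triple in the reactant and double in the product, and C6-C7 drops to a single bond. At the saddle point the reacting atoms C2, N4, O9, C7 and C6 make up a ring of five atoms.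

Three questions are open. Where do the atoms stand, and what has been paid in energy, near the start of the stretch in which the bonds change? Where on that stretch does the transition state lie, and how high is it? Do the bond changes come in one stage or in several?

Two conventions come ahead of any number. For energies: unless something else is named, an energy here is an electronic energy at B3LYP-D3(BJ)/def2-SVP in the gas phase, and a barrier is counted from the complex of the two partners. For bonds: by bond order is meant the Wiberg bond order in the IAO basis.

The thing to look at near the reactant end is the pair of gaps between the ends of the chain and the two carbons of the double bond. In the calculation, 3% into the stretch of the path in which the bonds change, the electronic energy at B3LYP-D3(BJ)/def2-SVP in the gas phase stands at 5.9 kcal/mol above the complex of the two partners; C2-C6 is 2.62 Å long (bond order 0.05), O9-C7 is 2.57 Å long (0.06).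

Next comes the top of the profile and its place on the path. On the optimised path the transition state comes at 35% of the stretch of the path in which the bonds change, and judged by how far the bond changes have come, the transition state is early.

How high is that top? The path's own level gives an 11.0 kcal/mol barrier in electronic energy above the complex of the two partners at B3LYP-D3(BJ)/def2-SVP in the gas phase. An energy taken on the same geometry with the second method gives a 13.6 kcal/mol barrier in electronic energy above the complex of the two partners at ωB97M-V/def2-TZVP//B3LYP-D3(BJ)/def2-SVP in the gas phase.

Is there any pause between the bond changes, any second stage? Here along the path the bonds change in one stage.

What remains is a look beyond the saddle point, again at the two closing gaps and their bond orders. Further toward the product, 50% into the stretch of the path in which the bonds change, the electronic energy at B3LYP-D3(BJ)/def2-SVP in the gas phase stands at 8.8 kcal/mol above the complex of the two partners; C2-C6 is 2.04 Å long (bond order 0.47), O9-C7 is 2.15 Å long (0.36).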